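The structures as drawn are `[BH3-:7][NH3+:1].COC[C:9](c1ccoc1)=[O:8]>>[BH2:7][NH2:1].COC[C@H:9](c1ccoc1)[OH:8]`. As drawn, from left to right, this step is a transfer of two hydrogens from an amine borane to a carbonyl group. In the amine borane, B7 carries three hydrogens, H7 among them, and is bonded to N1, which carries three hydrogens of its own, H1 among them; the drawing places a formal negative charge on B7 and a formal positive charge on N1. In the ketone, the carbonyl carbon C9 bears two carbon substituents: a methoxymethyl group and a furan ring, a five-membered ring with one oxygen, attached through a ring carbon that is not adjacent to that oxygen. O8 is bonded to C9 alone. H7 passes from B7 to C9: B7-H7 breaks and H7-C9 forms. H1 passes from N1 to O8: H1-N1 breaks and H1-O8 forms. C9-O8 drops to a single bond, and O8 becomes a hydroxyl oxygen. C9 ends with four different groups, hydrogen, hydroxyl, methoxymethyl and the furan ring, and one configuration is drawn at that centre. In the other product, B7 and N1 each carry two hydrogens, and neither bears a formal charge. As its zero a barrier has the separated molecules; the level is B3LYP-D3(BJ)/def2-SVP throughout, and the kind of energy is electronic; the structures are the gas-phase ones throughout, and a solvent model is laid on them in single-point calculations. For this step a barrier of 2.8 kcal/mol in the gas phase stands beside one of 12.0 kcal/mol in a conductor-like polarizable continuum model of acetonitrile; that makes a shift of +9.2 kcal/mol. With 62 steps of this class counted, the barrier shifts by a median of +9.6 kcal/mol, in eight of ten steps by +8.3 kcal/mol to +10.7 kcal/mol; this step belongs to those counted and lies within that span. If a further step of this class is in question, the barrier in the gas phase plus 9.6 kcal/mol serves as the estimate of the one in the conductor-like model of acetonitrile; that estimate has a margin of 1.3 kcal/mol, the span's greatest distance from the median; such a margin leaves the continuum model's own error aside. Carried out on this step, the rule gives 2.8 kcal/mol plus 9.6 kcal/mol, that is 12.4 kcal/mol; computed in the conductor-like model of acetonitrile, the barrier is 12.0 kcal/mol, so that 0.4 kcal/mol lies between the two, inside the margin; without the 9.6 kcal/mol of the rule the gap is 9.2 kcal/mol.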